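`Cl[C:4]([CH:6]=[CH2:8])=[CH2:1].CC(=O)/[CH:3]=[CH:5]/Cl`

Let us put the two molecules on the board and look at what stands on the carbons that react. One of them is `CC(=O)/[CH:3]=[CH:5]/Cl`, an alkene with two carbons to watch: C3 carries the acetyl group and C5 carries a chlorine atom. Those groups stay the same throughout. The other molecule is a diene, four carbons in a row, C1, C4, C6 and C8. C1 and C8 are its methylene ends, C6 bears one hydrogen, and C4 bears the group that we are going to vary. That group therefore stands on an inner carbon of the diene, directly bonded to the carbon that carries C1 as its methylene end and that lies two bonds away from C8.

Here is the step, written out for the chloro member: `Cl[C:4]([CH:6]=[CH2:8])=[CH2:1].CC(=O)/[CH:3]=[CH:5]/Cl>>CC(=O)[C@H:3]1[CH2:8][CH:6]=[C:4](Cl)[CH2:1][C@@H:5]1Cl`. Two bonds form and none breaks. C8-C3 forms on one side and C1-C5 forms on the other, which puts the end on the group's carbon onto the carbon with the chlorine, and the remote end onto the carbon with the acetyl group. C3-C5 drops to a single bond, C4-C1 drops to a single bond, C8-C6 drops to a single bond, and C6-C4 rises to a double bond. At the transition state the reacting atoms form a ring of six atoms in every member.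

What differs from member to member? Only the group on C4. In `[CH2:8]=[CH:6][C:4](=[CH2:1])Cl` and `[CH2:8]=[CH:6][C:4](=[CH2:1])F` it is a single halogen atom, chloro and fluoro. In `[CH2:8]=[CH:6][C:4](=[CH2:1])C` and `[CH2:8]=[CH:6][C:4](=[CH2:1])C(F)(F)F` a carbon stands on C4 with three further atoms on it, methyl and trifluoromethyl. In `C=CC(=C)C#N` it is the cyano group, a carbon joined to nitrogen by a triple bond. And `C=CC(=C)Br` brings us back to a single halogen atom, bromo. So we have three kinds of group, all at one place, on a carbon that forms no new bond itself.

That leaves us with some open questions. How high is the climb in each member? What else changes from one member to the next? How far have the two new bonds come at the transition state?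

We need one convention for the energies: what follows is electronic energy at ωB97M-V/def2-TZVP on geometries from B3LYP-D3(BJ)/def2-SVP in the gas phase wherever nothing else is named, with each barrier counted from the separated molecules.

Let us take the members in pairs. For the opening pair of halogens, the barrier in electronic energy above the separated molecules at ωB97M-V/def2-TZVP//B3LYP-D3(BJ)/def2-SVP in the gas phase for the chloro member, 17.7 kcal/mol, and that for the fluoro member, 18.2 kcal/mol, are about the same. Now the two groups with a carbon and three further atoms: the barrier in electronic energy above the separated molecules at ωB97M-V/def2-TZVP//B3LYP-D3(BJ)/def2-SVP in the gas phase for the methyl member, 17.8 kcal/mol, is higher than that for the trifluoromethyl member, 16.6 kcal/mol. The remaining pair sets the triple-bonded group beside the third halogen: the barrier in electronic energy above the separated molecules at ωB97M-V/def2-TZVP//B3LYP-D3(BJ)/def2-SVP in the gas phase for the cyano member, 17.5 kcal/mol, and that for the bromo member, 17.7 kcal/mol, are about the same. Across all six members the calculation arrives at a range of 1.6 kcal/mol between the lowest and the highest value of the barrier in electronic energy above the separated molecules at ωB97M-V/def2-TZVP//B3LYP-D3(BJ)/def2-SVP in the gas phase in the series.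

Does the reaction energy go along with the barrier? On the board we write down a reaction energy for the chloro member of -49.0 kcal/mol in electronic energy between the separate, relaxed molecules of the two sides at ωB97M-V/def2-TZVP//B3LYP-D3(BJ)/def2-SVP in the gas phase, and a reaction energy for the fluoro member of -48.0 kcal/mol in electronic energy between the separate, relaxed molecules of the two sides at ωB97M-V/def2-TZVP//B3LYP-D3(BJ)/def2-SVP in the gas phase. Next to them go a reaction energy for the methyl member of -48.9 kcal/mol in electronic energy between the separate, relaxed molecules of the two sides at ωB97M-V/def2-TZVP//B3LYP-D3(BJ)/def2-SVP in the gas phase, and a reaction energy for the trifluoromethyl member of -51.1 kcal/mol in electronic energy between the separate, relaxed molecules of the two sides at ωB97M-V/def2-TZVP//B3LYP-D3(BJ)/def2-SVP in the gas phase. The pair that remains has a reaction energy for the cyano member of -49.2 kcal/mol in electronic energy between the separate, relaxed molecules of the two sides at ωB97M-V/def2-TZVP//B3LYP-D3(BJ)/def2-SVP in the gas phase, and a reaction energy for the bromo member of -49.2 kcal/mol in electronic energy between the separate, relaxed molecules of the two sides at ωB97M-V/def2-TZVP//B3LYP-D3(BJ)/def2-SVP in the gas phase.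

Now the new bonds, and a convention for them as well: bond orders are Wiberg bond orders in the IAO basis and charges are IAO charges, at B3LYP-D3(BJ)/def2-SVP. Where on the path do the saddle points stand? The transition state is early in all six members. We can write the two new bonds out for one halogen: C8-C3 has covered 26% of the way to its product bond order at the transition state of the chloro member, and C1-C5 has covered 44% of the way to its product bond order. Next on the board, C8-C3 has covered 29% of the way to its product bond order at the transition state of the trifluoromethyl member, and C1-C5 has covered 41% of the way to its product bond order. The cyano group gets its own line: C8-C3 has covered 26% of the way to its product bond order at the transition state of the cyano member, and C1-C5 has covered 42% of the way to its product bond order. Then come two further members: at the transition state of the fluoro member, C1-C5 is further along than C8-C3, and at the transition state of the methyl member, C8-C3 is less advanced than C1-C5. The same question for the third halogen has this answer: at the transition state of the bromo member, C8-C3 is less advanced than C1-C5.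

And the charge on C1, the methylene end bonded to the carbon with the varied group? For three members we note a charge of -0.26 e on C1 at the transition state of the chloro member, a charge of -0.29 e on C1 at the transition state of the fluoro member and a charge of -0.25 e on C1 at the transition state of the methyl member. The other three carry a charge of -0.24 e on C1 at the transition state of the trifluoromethyl member, a charge of -0.23 e on C1 at the transition state of the cyano member and a charge of -0.26 e on C1 at the transition state of the bromo member.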